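Notes to self on the ring closure of `C=C(N)C(N)=C(N)N` to `NC1=C(N)C(N)(N)C1`. The forecaster had the two structures, the list of bonds that change, the level and the medium. It had no energy, no geometry and no bond order from the calculation, and had to reason from the drawing alone.

What the drawing says. The labelled reaction is `N[C:2](=[CH2:1])[C:9](N)=[C:8](N)N>>N[C:2]1=[C:9](N)[C:8](N)(N)[CH2:1]1`. The reactant is an open chain of four carbons, C1, C2, C9, C8, with a double bond at each end of the chain. C1 is a plain methylene end. C2 and C9 each carry one amino group, and C8 carries two. In the product C8-C1 forms, so a ring of four atoms closes. C2-C1 drops to a single bond, C9-C8 drops to a single bond, and C9-C2 rises to a double bond. C8 ends up as a saturated carbon that still holds both amino groups. No bond is broken outright.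

The forecast on the barrier. The forecaster reasoned that the nitrogen lone pairs push electron density into the pi system and weaken the two double bonds. It reasoned that the chain ends would then pyramidalize at a smaller cost than in an unsubstituted chain. Against that, the forecaster argued that the small ring would be costly to make, and that the two amino groups on the saturated carbon would lose their conjugation. It also expected these two groups to get in the way of the incoming methylene end. Weighing both sides, the forecaster concluded that the barrier would remain somewhat below that of a bare hydrocarbon chain.

The forecast on the transition state. The forecaster expected the product to lie above the reactant in energy. It thought that the new bond would form only once both ends had twisted. From both points the forecaster inferred that the transition state should sit on the product side of the path. For the forming bond it guessed a distance inside nonbonded contact but still longer than a single bond.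

Now the calculation, geometry to begin with. The located saddle point has a single imaginary frequency of 399i cm-1, and its reacting atoms form a ring of four atoms. As for the course of the changes, along the path the bonds change in one stage. The calculation gives a C8-C1 distance of 2.20 Å at the transition state, to be set beside a C8-C1 distance of 1.58 Å at the product end of the path.

A word on conventions for the next numbers: bond orders are Wiberg bond orders in the IAO basis and charges are IAO charges, at B3LYP-D3(BJ)/def2-SVP. The calculation gives a bond order of 0.48 for C8-C1 at the transition state, and C8-C1 stands at 48% of its change in bond order. Around the ring, the other three bonds show a bond order of 1.15 for C9-C8, a bond order of 1.46 for C9-C2 and a bond order of 1.24 for C2-C1. For the charges at the two chain ends, the calculation has C8 with a charge of 0.22 e at the reactant end of the path and C1 with a charge of -0.46 e. At the saddle point it has C8 with a charge of 0.23 e at the transition state and C1 with a charge of -0.42 e.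

Energies next, with the convention stated once: what follows is electronic energy at ωB97M-V/def2-TZVP on geometries from B3LYP-D3(BJ)/def2-SVP in the gas phase wherever nothing else is named, with each barrier counted from the minimum at the reactant end of the path. For the climb, the same saddle point gives a barrier in electronic energy above the minimum at the reactant end of the path in the gas phase of 40.7 kcal/mol at B3LYP-D3(BJ)/def2-SVP, 42.1 kcal/mol at M06-2X/def2-TZVP and 40.8 kcal/mol at ωB97M-V/def2-TZVP. Across the whole step the calculation gives a reaction energy of 10.1 kcal/mol in electronic energy between the minima at the two ends of the path at ωB97M-V/def2-TZVP//B3LYP-D3(BJ)/def2-SVP in the gas phase.

Verdicts, item by item. On the height of the climb: the blind forecast of 38.0 kcal/mol for the barrier in electronic energy above the minimum at the reactant end of the path at ωB97M-V/def2-TZVP//B3LYP-D3(BJ)/def2-SVP in the gas phase came out 2.8 kcal/mol too low. On where the saddle point lies along the path: the blind forecast that the transition state would be late does not hold: this is a central transition state. On the forming bond: the blind forecast of 2.12 Å for C8-C1 at the transition state came out 0.08 Å too short, which counts as a hit.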